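`C[Si](C)(C)c1cn[c:5]([N:1]=[N+:3]=[N-:7])[n:4]c1`

Start with what sits where. The starting molecule has a six-membered ring holding two nitrogens. An azide chain, N1, N3 and N7, stands on C5, and the ring nitrogen N4 is bonded to C5. A trimethylsilyl group stands on the ring carbon across from C5. The reaction as drawn is `C[Si](C)(C)c1cn[c:5]([N:1]=[N+:3]=[N-:7])[n:4]c1>>C[Si](C)(C)c1cn[c:5]2[n:1][n:3][n:7][n:4]2c1`. As drawn, from left to right, this step is an azide-tetrazole ring closure. The new bond N4-N7 closes a ring. The product as drawn has a five-membered ring fused to the six-membered one.

From the structures, the forecaster reasoned that the azide would first have to turn N7 toward N4 and then bend. It expected the electron-poor ring to hold back the lone pair on N4 and so to make the climb harder. It thought the trimethylsilyl group would change little. For the end of the path, the forecaster reasoned that the new sigma bond and the new tetrazole ring would pay for the closure. It expected the loss of the azide's own stabilisation to work against that. It also expected the electron-poor ring to favour the open azide. The forecaster concluded that the closed form should still end up below the azide in the gas phase.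

How high is the climb? The level is ωB97M-V/def2-TZVP//B3LYP-D3(BJ)/def2-SVP in the gas phase, the energies are given in electronic energy and a barrier is counted from the reactant at its lowest located minimum, unless something else is named. For this closure the calculation gives a 23.3 kcal/mol barrier at ωB97M-V/def2-TZVP//B3LYP-D3(BJ)/def2-SVP in the gas phase, in electronic energy, above the reactant at its lowest located minimum. On the height of that climb, the blind forecast of 22.0 kcal/mol for the barrier in electronic energy above the reactant at its lowest located minimum at ωB97M-V/def2-TZVP//B3LYP-D3(BJ)/def2-SVP in the gas phase lies 1.3 kcal/mol under the calculated value and counts as a hit.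

A synthetic chemist next wants to see the method changed on the same structures. On the geometries optimised at B3LYP-D3(BJ)/def2-SVP, the saddle point's and those of the minima on both sides, the barrier in electronic energy above the reactant at its lowest located minimum in the gas phase comes to 23.9 kcal/mol at B3LYP-D3(BJ)/def2-SVP, 21.7 kcal/mol at B3LYP/6-31G(d), 25.8 kcal/mol at M06-2X/6-311+G(d,p), 23.1 kcal/mol at PBE0-D3(BJ)/def2-TZVP and 23.3 kcal/mol at ωB97M-V/def2-TZVP. Taken one at a time, from B3LYP-D3(BJ)/def2-SVP to B3LYP/6-31G(d)//B3LYP-D3(BJ)/def2-SVP the barrier, counted from the reactant at its lowest located minimum, falls by 2.2 kcal/mol; both barriers are in electronic energy in the gas phase. Next, from B3LYP-D3(BJ)/def2-SVP to M06-2X/6-311+G(d,p)//B3LYP-D3(BJ)/def2-SVP the barrier, counted from the reactant at its lowest located minimum, rises by 1.9 kcal/mol; both barriers are in electronic energy in the gas phase. The third comparison is this: from B3LYP-D3(BJ)/def2-SVP to PBE0-D3(BJ)/def2-TZVP//B3LYP-D3(BJ)/def2-SVP the barrier, counted from the reactant at its lowest located minimum, moves by 0.8 kcal/mol: the two values count as about the same; both barriers are in electronic energy in the gas phase.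

Solvent models come last. The barrier, counted from the reactant at its lowest located minimum, falls by 1.6 kcal/mol on the way from the gas phase into the SMD (solvation model based on density) continuum model of toluene, at B3LYP-D3(BJ)/def2-SVP, in electronic energy. Next, the barrier, counted from the reactant at its lowest located minimum, falls by 2.1 kcal/mol on the way from the gas phase into a conductor-like polarizable continuum model of acetonitrile, at B3LYP-D3(BJ)/def2-SVP, in electronic energy. Then the barrier, counted from the reactant at its lowest located minimum, falls by 2.9 kcal/mol on the way from the gas phase into the SMD (solvation model based on density) continuum model of acetonitrile, at B3LYP-D3(BJ)/def2-SVP, in electronic energy.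

Where does the step lead? The closure ends with a -0.6 kcal/mol reaction energy at ωB97M-V/def2-TZVP//B3LYP-D3(BJ)/def2-SVP in the gas phase, in electronic energy, between the minima at the two ends of the path. The step shows a -0.6 kcal/mol reaction energy at ωB97M-V/def2-TZVP//B3LYP-D3(BJ)/def2-SVP in the gas phase, in electronic energy, between the reactant and the product, each at its lowest located minimum. The calculation also gives a 4.6 kcal/mol reaction energy at B3LYP-D3(BJ)/def2-SVP in the gas phase, in electronic energy, between the minima at the two ends of the path. The blind forecast of -4.0 kcal/mol for the reaction energy in electronic energy between the reactant and the product, each at its lowest located minimum at ωB97M-V/def2-TZVP//B3LYP-D3(BJ)/def2-SVP in the gas phase lies 3.4 kcal/mol under the calculated value.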